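`CC(C)(C)[C+]([CH:4]=[CH2:2])[CH:7]=[CH2:3]>>CC(C)(C)C1=[CH:7][CH2:3][CH2:2][CH+:4]1`

`c1ccc([C+]([CH:4]=[CH2:2])[CH:7]=[CH2:3])cc1>>c1ccc(C2=[CH:7][CH2:3][CH2:2][CH+:4]2)cc1`

The two reactions drawn here belong to one class: read from left to right, each is a 4 pi electrocyclic ring closure of a pentadienyl cation.

What stays the same in both: a five-carbon chain with a formal positive charge on its middle carbon, which has no label, and a vinyl arm on each side of that carbon. One arm is C4 double-bonded to the end methylene C2; the other is C7 double-bonded to the end methylene C3. Both reactions make one new bond, C2-C3, between those methylene ends, so the chain closes on itself. As drawn, C2-C4 drops to a single bond and C7-C3 drops to a single bond in the same step. No bond breaks in the drawing. The one thing changed is the third substituent on the middle carbon: a tert-butyl group in the tert-butyl member, joined through its quaternary carbon, and a phenyl ring in the phenyl member, joined through one ring carbon. That middle carbon is bonded to C4 and C7 and lies two bonds from C2 and from C3. Each product is a five-membered carbon ring with one double bond and one cationic carbon. There the middle carbon still carries its group and is drawn double-bonded to C7, with the positive charge on C4 and with C2 and C3 as ring methylenes.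

At 1.0 kcal/mol or less a gap counts as too close to call; both members' barriers are counted from the reactant at its lowest located minimum; the barriers are given in electronic energy, in the gas phase; one set of geometries, from B3LYP-D3(BJ)/def2-SVP, serves both levels.

The barriers at B3LYP/def2-SVP are 8.0 kcal/mol for the tert-butyl member and 14.0 kcal/mol for the phenyl member; between the two lies a gap of 6.0 kcal/mol, the tert-butyl member being the lower.

At B3LYP-D3(BJ)/def2-SVP the barrier is 7.8 kcal/mol for the tert-butyl member and 13.9 kcal/mol for the phenyl member; between the two lies a gap of 6.1 kcal/mol, the tert-butyl member being the lower.

Going from B3LYP/def2-SVP to B3LYP-D3(BJ)/def2-SVP, the barrier of the tert-butyl member moves by -0.2 kcal/mol, that of the phenyl member by -0.1 kcal/mol; the gap between the two, counted as the phenyl member's barrier less the tert-butyl member's, changes from +6.0 kcal/mol to +6.1 kcal/mol, by 0.1 kcal/mol.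

Taking the counted pairs of the class together, 44 pairs of 31 reactions, by size, the median move is 0.2 kcal/mol for a barrier and 0.3 kcal/mol for a gap, and eight gaps of ten move by 0.7 kcal/mol or less; of the 40 pairs whose gap is called at B3LYP/def2-SVP, the order at B3LYP-D3(BJ)/def2-SVP is the same in 39, the reverse in none and too close to call in 1; this pair is one of those counted.

For a further pair of this class, the gap at B3LYP-D3(BJ)/def2-SVP is usually found within 0.7 kcal/mol of the gap at B3LYP/def2-SVP; a single barrier moves no further here than a gap: 0.2 kcal/mol in the median against 0.3 kcal/mol; the 0.7 kcal/mol comes from the spread of the gaps' moves and says nothing of the error of either level.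

This pair's gap moves by 0.1 kcal/mol, within the allowance of 0.7 kcal/mol; the tert-butyl member has the lower barrier at B3LYP/def2-SVP and at B3LYP-D3(BJ)/def2-SVP alike: the order holds.

How often such an estimate holds was counted on some computed cases of the class; for further cases it may hold less often.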